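Two new bonds have to be made, and I read them off the drawing: `F[C:6]([CH:3]=[CH2:2])=[CH2:9].c1cncc(C[CH:1]=[O:5])c1>>F[C:6]1=[CH:3][CH2:2][O:5][C@H:1](Cc2cccnc2)[CH2:9]1`. C9-C1 forms and C2-O5 forms. No pair of bonded atoms parts company completely. C1-O5 drops to a single bond. C9-C6 drops to a single bond, and so does C3-C2, while C6-C3 rises to a double bond. That closes a ring of six atoms: O5, C1, C9, C6, C3 and C2. Fluorine stays on C6, and the pyridine ring stays on its methylene arm at C1.

As drawn, from left to right, this step is a hetero-Diels-Alder reaction of a diene with a heterodienophile.

The saddle point and the minima on both sides were optimised at B3LYP-D3(BJ)/def2-SVP. At the saddle point the reacting atoms form a ring of six atoms, and the shape is exo. As a synthetic chemist, I ask two plain things of any barrier in a paper. How high is it at the level that found the structures? And what do other levels give on those same structures?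

The setting, unless another is named: electronic energy, B3LYP-D3(BJ)/def2-SVP, the gas phase, with a barrier measured from the separated molecules. For this ring closure, the geometry's own level gives a barrier that comes to 17.4 kcal/mol in electronic energy above the separated molecules at B3LYP-D3(BJ)/def2-SVP in the gas phase.

Now come the single points on the same structures. The first gives a barrier that comes to 25.0 kcal/mol in electronic energy above the separated molecules at B3LYP/6-31G(d)//B3LYP-D3(BJ)/def2-SVP in the gas phase. The second gives a barrier that comes to 16.1 kcal/mol in electronic energy above the separated molecules at B3LYP-D3(BJ)/6-31G(d)//B3LYP-D3(BJ)/def2-SVP in the gas phase. A third single point comes out at a barrier that comes to 23.3 kcal/mol in electronic energy above the separated molecules at M06-2X/def2-TZVP//B3LYP-D3(BJ)/def2-SVP in the gas phase. The fourth gives a barrier that comes to 22.1 kcal/mol in electronic energy above the separated molecules at ωB97X-D/6-311+G(d,p)//B3LYP-D3(BJ)/def2-SVP in the gas phase.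

What about the energy of the finished ring against the two starting molecules? The geometry's own level gives a reaction energy of -28.5 kcal/mol in electronic energy between the separate, relaxed molecules of the two sides at B3LYP-D3(BJ)/def2-SVP in the gas phase. The single points, in the same sequence, begin with a reaction energy of -21.7 kcal/mol in electronic energy between the separate, relaxed molecules of the two sides at B3LYP/6-31G(d)//B3LYP-D3(BJ)/def2-SVP in the gas phase. The second gives a reaction energy of -28.6 kcal/mol in electronic energy between the separate, relaxed molecules of the two sides at B3LYP-D3(BJ)/6-31G(d)//B3LYP-D3(BJ)/def2-SVP in the gas phase. The third gives a reaction energy of -29.1 kcal/mol in electronic energy between the separate, relaxed molecules of the two sides at M06-2X/def2-TZVP//B3LYP-D3(BJ)/def2-SVP in the gas phase. The fourth gives a reaction energy of -29.0 kcal/mol in electronic energy between the separate, relaxed molecules of the two sides at ωB97X-D/6-311+G(d,p)//B3LYP-D3(BJ)/def2-SVP in the gas phase.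

How many kilocalories separate each barrier from the one I started with? Taking the levels in the same sequence, with B3LYP-D3(BJ)/def2-SVP as the reference, B3LYP/6-31G(d)//B3LYP-D3(BJ)/def2-SVP gives a barrier, counted from the separated molecules, that is 7.6 kcal/mol higher, in electronic energy in the gas phase. For the second single point, with B3LYP-D3(BJ)/def2-SVP as the reference, B3LYP-D3(BJ)/6-31G(d)//B3LYP-D3(BJ)/def2-SVP gives a barrier, counted from the separated molecules, that is 1.3 kcal/mol lower, in electronic energy in the gas phase. Turning to the third, with B3LYP-D3(BJ)/def2-SVP as the reference, M06-2X/def2-TZVP//B3LYP-D3(BJ)/def2-SVP gives a barrier, counted from the separated molecules, that is 5.9 kcal/mol higher, in electronic energy in the gas phase. For the fourth, with B3LYP-D3(BJ)/def2-SVP as the reference, ωB97X-D/6-311+G(d,p)//B3LYP-D3(BJ)/def2-SVP gives a barrier, counted from the separated molecules, that is 4.7 kcal/mol higher, in electronic energy in the gas phase.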